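Student: What actually happens, bond by bond, when these two react: `CC[C:4]#[N+:3][N-:5]c1ccccc1.CS[C:2]#[CH:8]>>CC[c:4]1[n:3][n:5](-c2ccccc2)[c:2](SC)[cH:8]1`?

Tutor: Start with the bonds that have to be made. There are two, C4-C8 and N5-C2, and no bond in the drawing has to break outright. Let us read the atoms off the structures, one partner at a time. In the left-hand molecule, C4 carries the ethyl group and is joined by a triple bond to N3. N3 bears a formal positive charge and is joined to N5, which bears a formal negative charge and carries the phenyl ring. In the right-hand molecule, C2 carries the methylthio group, C8 carries the one hydrogen, and a triple bond links C2 and C8. So the chain C4, N3, N5 has two ends, C4 and N5, and these are the atoms that meet the two alkyne carbons.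

Now look at the right-hand side of the drawing. C4-C8 and N5-C2 stand there as ring bonds, and C4-N3 and C8-C2 are there too, drawn triple on the left alone. The product holds a five-membered ring with its two nitrogens next to each other. The step drawn here, read from left to right, is a 1,3-dipolar cycloaddition of a nitrile imine to an alkyne.

Two questions stay open, and I will put each one where the path reaches it. You need two conventions to read the numbers. Energies are given in electronic energy at B3LYP-D3(BJ)/def2-SVP in the gas phase, unless something else is named, and a barrier is counted from the complex of the two partners. The charges are IAO charges and the bond orders are of Wiberg's kind, in the IAO basis.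

Let us walk along the path from the reactant end. Where does the transition state lie? The transition state comes at 15% of the stretch of the path in which the bonds change. Take C4-C8 and N5-C2: once 15% of the stretch of the path in which the bonds change lies behind, the electronic energy at B3LYP-D3(BJ)/def2-SVP in the gas phase has come to 6.0 kcal/mol above the complex of the two partners; C4-C8 measures 2.25 Å (bond order 0.23), N5-C2 measures 2.67 Å (0.12). The calculation gives a 6.0 kcal/mol barrier at B3LYP-D3(BJ)/def2-SVP in the gas phase, in electronic energy, above the complex of the two partners. Beside it stands an 8.9 kcal/mol barrier at ωB97M-V/def2-TZVP//B3LYP-D3(BJ)/def2-SVP in the gas phase, in electronic energy, above the complex of the two partners.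

Do the two new bonds change together, or one after the other? Along the path C4-C8 changes before N5-C2. C4-C8 reaches half of its change at 34% of the stretch of the path in which the bonds change, and N5-C2 reaches half of its change at 63% of that stretch. Along the path the bonds change in one stage.

Now go on along the path and look again at C4-C8 and N5-C2: once 49% of the stretch of the path in which the bonds change lies behind, the electronic energy at B3LYP-D3(BJ)/def2-SVP in the gas phase has come to 17.3 kcal/mol below the complex of the two partners; C4-C8 measures 1.61 Å (bond order 0.93), N5-C2 measures 2.36 Å (0.45). And from there? The path goes on beyond the point at 49% of that stretch: the energy there is still 83.1 kcal/mol above the minimum at the product end of the path. The calculation finds a reaction energy of -100.4 kcal/mol at B3LYP-D3(BJ)/def2-SVP in the gas phase, in electronic energy, between the minima at the two ends of the path.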